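`Br[C:9]#[N+:1][O-:2].O=C[C:4](F)=[CH2:3]>>O=C[C@:4]1(F)[C:9](Br)=[N:1][O:2][CH2:3]1`

`N#C[C:9]#[N+:1][O-:2].O=C[C:4](F)=[CH2:3]>>N#C[C:9]1=[N:1][O:2][CH2:3][C@:4]1(F)C=O`

As drawn, from left to right, either reaction is a 1,3-dipolar cycloaddition of a nitrile oxide to an alkene.

The single change between the two drawings is the group on C9: a bromine atom in the bromo member, a cyano group in the cyano member. Everything else in the two drawings is the same. In each nitrile oxide, C9 is triply bonded to N1, and N1 is bonded to O2; N1 carries a formal positive charge and O2 a formal negative charge. The alkene partner is the same molecule in both reactions. Its C3 is a terminal methylene carbon, double-bonded to C4, and C4 bears a fluorine atom and a formyl group. Two bonds form in each reaction: C9-C4 joins the carbon end of the nitrile oxide to the substituted alkene carbon, and O2-C3 joins its oxygen end to the methylene carbon. No bond breaks as drawn. C9-N1 drops to a double bond, and C4-C3 drops to a single bond. The varied group therefore stands directly on a reacting atom, one that gains a bond. Each product contains a five-membered ring of C9, N1, O2, C3 and C4. In that ring, C9 keeps its bromine atom or cyano group, and C4 holds the fluorine atom and the formyl group.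

The geometries come from B3LYP-D3(BJ)/def2-SVP for both levels; a gap is called only where it is larger than 1.0 kcal/mol; for either member a barrier is the height above the separated molecules; the barriers are told in electronic energy, in the gas phase.

The barriers at B3LYP-D3(BJ)/def2-SVP are 7.9 kcal/mol for the bromo member and 13.3 kcal/mol for the cyano member; the bromo member's is the lower by 5.4 kcal/mol.

At ωB97M-V/def2-TZVP, the bromo member has a barrier of 12.2 kcal/mol and the cyano member one of 16.1 kcal/mol; between the two lies a gap of 3.9 kcal/mol, the bromo member being the lower.

From B3LYP-D3(BJ)/def2-SVP to ωB97M-V/def2-TZVP the bromo member's barrier moves by +4.3 kcal/mol and the cyano member's by +2.8 kcal/mol: the gap (the cyano member's barrier less the bromo member's) goes from +5.4 kcal/mol to +3.9 kcal/mol and so moves by 1.5 kcal/mol.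

For the 781 pairs counted in this class, which 884 reactions make up, a gap moves by 0.3 kcal/mol in the median where a barrier moves by 4.8 kcal/mol (sizes alone), and by 0.6 kcal/mol or less in eight pairs of ten; where the gap is called at B3LYP-D3(BJ)/def2-SVP, in 445 pairs, the order holds at ωB97M-V/def2-TZVP in 409, turns in none and is too close to call in 36; this pair is among those counted.

Should a further pair of this class come up, take the gap at B3LYP-D3(BJ)/def2-SVP as the estimate of the gap at ωB97M-V/def2-TZVP, usually to within 0.6 kcal/mol; the barriers themselves move at least twice as far: 4.8 kcal/mol in the median against 0.3 kcal/mol; what is counted is how the change of level carries through a pair, not the error of either level.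

Here the gap moves by 1.5 kcal/mol and so lies beyond the 0.6 kcal/mol that eight of ten keep; the order of the two holds, with the bromo member the lower at B3LYP-D3(BJ)/def2-SVP as at ωB97M-V/def2-TZVP.

How often such an estimate holds was counted on some computed cases of the class; for further cases it may hold less often.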